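My step is this: `C1C[C:3](=[O+:6][O-:5])C1.Fc1c(F)c(F)c(C[SH:1])c(F)c1F>>Fc1c(F)c(F)c(C[S:1][C:3]2([O:6][OH:5])CCC2)c(F)c1F`.

C3-S1 has to form, O5-H1 has to form, and S1-H1 has to break. That is my list of drawn changes, and I keep to it. H1 leaves S1 and lands on O5. C3-O6 is drawn double on the left and drops to a single bond on the right.

The step drawn here, read from left to right, is an addition of the S-H bond of a single thiol molecule across a carbonyl oxide, computed in the gas phase.

Now I name the players: partner A is `[O-:5][O+:6]=[C:3]1CCC1`, which bears C3, O5 and O6, and partner B is `Fc1c(F)c(F)c(C[SH:1])c(F)c1F`, which bears S1 and H1.

I look at partner A. It holds a four-membered carbon ring. C3 belongs to that ring and is joined to O6, which carries O5. O6 is drawn with a plus sign and O5 with a minus sign. I look at partner B next. It holds a six-membered carbon ring with five fluorine atoms. A methylene group joins that ring to S1, and S1 bears H1. In the product, C3 carries S1 and O6, and the former H1 sits on O5.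

Two atoms of partner A take up the two new bonds, and both come from the same thiol group. What does the geometry look like at the saddle point? I start with the distances. The transition state has 2.73 Å for C3-S1 and 1.46 Å for O5-H1 and 1.49 Å for S1-H1 at the transition state. I need the ends of the path as a scale, and they have S1-H1 at 1.38 Å at the reactant end of the path, then C3-S1 at 1.85 Å at the product end of the path and O5-H1 at 0.98 Å.

Do the changes come in one stage or in several? Along the path the bonds change in one stage. I also want to know how the hydrogen transfer runs, and here along the path O5-H1 and S1-H1 change together.

Distances alone leave me short, so I fix my terms: bond orders are Wiberg bond orders in the IAO basis and charges are IAO charges, at B3LYP-D3(BJ)/def2-SVP. How far has each bond come? C3-S1 has made 20% of its change in bond order at the transition state, O5-H1 has made 26% of its change in bond order, and S1-H1 has made 24% of its change in bond order.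

Where does that place the saddle point between the two ends? The three forming and breaking bonds have made 23% of their change in bond order on average, and this is an early transition state.

Which motion carries the system across? The optimised structure has a single imaginary frequency of 451i cm-1. I take the hydrogen end of it: of the stretching of the three forming and breaking bonds in the imaginary mode, O5-H1 makes up 69%.

Does charge pass between the partners on the way up? Partner A has given up 0.03 e of charge at the transition state, and partner B has taken up 0.03 e of charge at the transition state.

That settles the structure, and I turn to the energy. Energies are given in electronic energy at ωB97M-V/def2-TZVP//B3LYP-D3(BJ)/def2-SVP in the gas phase and a barrier is counted from the complex of the two partners, unless something else is named.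

How high is the climb? The calculation gives a 4.2 kcal/mol barrier in electronic energy above the complex of the two partners at ωB97M-V/def2-TZVP//B3LYP-D3(BJ)/def2-SVP in the gas phase.

Where does the step end? It ends with a -37.6 kcal/mol reaction energy in electronic energy between the minima at the two ends of the path at ωB97M-V/def2-TZVP//B3LYP-D3(BJ)/def2-SVP in the gas phase.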